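`[H]/[N:9]=[CH:3]\N.O=[CH:8][CH3:1]`

Four atoms make up the ring in which everything changes: C3 and N9 of the amidine `[H]/N=C\N`, and C8 and C1 of the aldehyde `CC=O`. With labels the step reads `[H]/[N:9]=[CH:3]\N.O=[CH:8][CH3:1]>>N[CH:3]([NH:9][CH:8]=O)[CH3:1]`. In the reactants C3 and N9 share a double bond, and C3 also carries an amino group. C8 is the carbonyl carbon, holding its oxygen, one hydrogen and the methyl carbon C1. In the product `[CH3:1][CH:3](N)[NH:9][CH:8]=O` the methyl group stands on C3, and N9 holds the formyl group. Read off the drawings, C3-C1 forms, N9-C8 forms and C1-C8 breaks, while C3-N9 drops to a single bond. The methyl group has changed its neighbour across the ring.

What does a four-membered saddle point for such a swap look like? The distances come first. The calculation places 2.34 Å for C3-C1 and 1.55 Å for N9-C8 and 2.12 Å for C1-C8 at the transition state.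

Distances of different kinds of bond are awkward to hold against each other, and bond orders help here; the charges are IAO charges and the bond orders are of Wiberg's kind, in the IAO basis, at B3LYP-D3(BJ)/def2-SVP on the data set's geometries. How far has each of the two new bonds come? The calculation gives this answer: N9-C8 has made 62% of its change in bond order at the transition state, and C3-C1 has made 26% of its change in bond order. On the two set side by side, N9-C8 is further along than C3-C1 at the transition state. What about the bond that holds the methyl group to the carbonyl carbon? Here C1-C8 has made 59% of its change in bond order at the transition state. The old double bond of the ring appears in the calculation as C3-N9 with a bond order of 1.26.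

A methyl carbon held by two partial bonds raises a question about charge: what does C1 carry? The calculation finds -0.61 e on C1, next to 0.29 e on C8.

Does the saddle point look like the reactants or like the product? On the average over the bonds, the three forming and breaking bonds have made 49% of their change in bond order on average at the transition state, and this is a central transition state.

Now to the cost of the step. For what comes next, energies are given in electronic energy at B3LYP-D3/TZVP in the gas phase, unless something else is named, and a barrier is counted from the separate reactants, each as the data set optimised it on its own. The energies are the RGD1 data set's own, at B3LYP-D3/TZVP; the set assigned the saddle point to this reaction with a trained classifier and reports no path followed from it at a DFT level; bond orders and charges are ours, at B3LYP-D3(BJ)/def2-SVP on the data set's geometries. How high is the climb? The calculation gives a barrier of 58.6 kcal/mol in electronic energy at B3LYP-D3/TZVP in the gas phase (above the separate reactants, each as the data set optimised it on its own). How do the two sides compare? The calculation gives a reaction energy of -23.8 kcal/mol in electronic energy at B3LYP-D3/TZVP in the gas phase (between the molecules of the two sides, each as the data set optimised it on its own). For the way back the calculation gives an 82.4 kcal/mol reverse barrier in electronic energy at B3LYP-D3/TZVP in the gas phase (above the product as the data set optimised it on its own).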